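Start with what sits around the reacting atoms in `C[C:3](=[O:9])[C:5](c1ccncc1)=[C:6]=[O:10].FC(F)(F)[CH:4]=[O:8]>>C[C:3]1=[C:5](c2ccncc2)[C:6](=[O:10])[O:8][C@H:4](C(F)(F)F)[O:9]1`. The step drawn here, read from left to right, is a [4+2] cycloaddition of an alpha-oxoketene with a carbonyl compound to a 1,3-dioxin-4-one.

The ketene partner `C[C:3](=[O:9])[C:5](=[C:6]=[O:10])c1ccncc1` has C5 at its hub. C5 bears a pyridine ring, joined through the ring carbon opposite the nitrogen, and an acetyl group whose carbonyl carbon is C3, with O9 as its oxygen and a methyl group as its other neighbour. C5 is also double-bonded to C6, and C6 is double-bonded to O10; C6 carries no further substituent. The other partner, `[O:8]=[CH:4]C(F)(F)F`, is trifluoroacetaldehyde: its carbonyl carbon C4 bears one hydrogen and a trifluoromethyl group, and O8 is its carbonyl oxygen.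

The chain O9, C3, C5, C6 of the ketene partner meets the pair C4, O8 of the aldehyde. Two bonds are new: O9-C4 forms, joining the acetyl oxygen to the aldehyde carbon, and C6-O8 forms, joining the ketene carbon to the aldehyde oxygen. Along the chain, C3-C5 rises to a double bond, O9-C3 drops to a single bond, and C5-C6 drops to a single bond. In the aldehyde, C4-O8 drops to a single bond.

The product `C[C:3]1=[C:5](c2ccncc2)[C:6](=[O:10])[O:8][C@H:4](C(F)(F)F)[O:9]1` has a new six-membered ring of C3, C5, C6, O8, C4 and O9. C4 now bears a hydrogen, the trifluoromethyl group and two ring oxygens, and it is drawn with one defined configuration. C3 holds the methyl group and C5 the pyridine ring, at the two ends of the ring double bond, and C6 is now a ring carbonyl carbon bearing O10 and O8.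

Barriers from the complex of the two partners, in electronic energy, in the gas phase, on geometries optimised at B3LYP-D3(BJ)/def2-SVP. From the separated molecules this step's barrier at B3LYP-D3(BJ)/def2-SVP reads 0.3 kcal/mol; they first bind to a complex 8.4 kcal/mol below them, and from that complex the barriers here are counted. The depth of the complex is no sharp number here: in a double-zeta basis close partners borrow each other's basis functions, and that lowers both the complex and the transition state by a few kcal/mol against the separated molecules. At B3LYP-D3(BJ)/def2-SVP this step's barrier is 8.7 kcal/mol, at B3LYP-D3(BJ)/def2-TZVP 8.8 kcal/mol: a move by +0.1 kcal/mol. For that change the class's median is +1.7 kcal/mol over 248 steps computed alike; eight of ten lie between +0.8 kcal/mol and +2.4 kcal/mol; this step lies under the lower end of that span. A next step of this class computed alike: its barrier at B3LYP-D3(BJ)/def2-SVP plus the class's median, give or take 0.9 kcal/mol, is what to expect at B3LYP-D3(BJ)/def2-TZVP: it held in eight of ten or more of these steps. This step's own sum, 10.4 kcal/mol, misses its barrier at B3LYP-D3(BJ)/def2-TZVP by 1.6 kcal/mol: more than the allowance; taken as it is, the barrier at B3LYP-D3(BJ)/def2-SVP misses that at B3LYP-D3(BJ)/def2-TZVP by 0.1 kcal/mol; this step is one of the 248 steps counted.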